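Step as drawn, groups at the reacting atoms to be read off from it: `CS[C:2](=[S:5])[O:1][C@@:9]1(c2cccnc2)CC[CH2:3]1>>CS[C:2]([SH:5])=[O:1].c1cncc([C:9]2=[CH:3]CC2)c1`.

As drawn, from left to right, this step is a Chugaev elimination.

The reactant `CS[C:2](=[S:5])[O:1][C:9]1(c2cccnc2)CC[CH2:3]1` is built around C2, a carbon with three partners: a double bond to S5, a single bond to O1 and a methylthio group. O1 links this unit to C9. C9 carries no hydrogen; it bears a pyridine ring, attached through the ring carbon meta to the nitrogen. The rest of the reactant is a cyclobutane, a carbon ring of four atoms. C9 and C3 are neighbours in that ring, and C3 is a methylene carbon with H3 as one of its two hydrogens.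

The product side has two molecules. The small one, `CS[C:2](=[O:1])[SH:5]`, has C2 as a carbonyl carbon, with the methylthio group and S5 as its other two partners, and S5 bears the former H3. The other, `[CH:3]1=[C:9](c2cccnc2)CC1`, is a cyclobutene with the pyridine ring on C9 and one hydrogen on C3.

Two bonds are gone, H3-C3 and C9-O1, and one is new, H3-S5: H3 passes from C3 to S5. C3-C9 rises to a double bond, which is the ring alkene. O1-C2 rises to a double bond, and C2-S5 drops to a single bond. At the transition state the reacting atoms H3, S5, C2, O1, C9 and C3 form a ring of six atoms.

The comparison is of electronic energies in the gas phase; a reaction energy is the difference between the separate, relaxed molecules of the two sides; the geometries come from B3LYP-D3(BJ)/def2-SVP and stay the same at both levels.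

The reaction energy of this step is 12.5 kcal/mol at B3LYP-D3(BJ)/def2-SVP, 12.0 kcal/mol at ωB97M-V/def2-TZVP: the reaction energy shifts by -0.5 kcal/mol.

For this class (148 counted steps), the same change of level shifts the reaction energy by -2.2 kcal/mol in the median, by -3.2 kcal/mol to -0.7 kcal/mol in eight of ten; this step is among those counted and lies over that span.

Given a further step of the class, take 2.2 kcal/mol off its reaction energy at B3LYP-D3(BJ)/def2-SVP to estimate the one at ωB97M-V/def2-TZVP, usually to within 1.5 kcal/mol, as far as that span reaches from the median; such a margin covers the move from one level to the other and says nothing of the error left at the second.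

Applied to this step, the rule turns 12.5 kcal/mol into 10.3 kcal/mol (less 2.2 kcal/mol); the value computed at ωB97M-V/def2-TZVP is 12.0 kcal/mol, a gap of 1.7 kcal/mol, outside the margin.

How often such an estimate holds was counted on some computed cases of the class; for further cases it may hold less often.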